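Look at the five-membered ring of `Clc1ccccc1N1[CH2:1][CH:8]=[CH:3][CH2:4]1`. Nitrogen carries an ortho-chlorophenyl group, and the two carbons next to it each carry a hydrogen that matters here: H1 on C1 and H4 on C4. Those carbons in turn sit beside C8 and C3, the pair joined by the ring's double bond. Now write out the whole step: `Clc1ccccc1N1[CH2:1][CH:8]=[CH:3][CH2:4]1>>Clc1ccccc1-n1[cH:1][cH:8][cH:3][cH:4]1.[H][H]`. The step drawn here, read from left to right, is a loss of dihydrogen from a five-membered ring (a 1,4-elimination across the ring). So what changes? H1-C1 and C4-H4 break and H1-H4 forms. C8-C3 drops to a single bond, while C1-C8 and C3-C4 rise to double bonds.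

What barrier would you expect from the drawing alone? The forecaster reasoned that two strong carbon-hydrogen bonds would have to break at once. It argued that the two hydrogens would have to bend toward each other against the ring framework. The stabilisation of the new ring was expected to pay back only part of that cost at the saddle point. The forecaster expected the nitrogen lone pair to help and the chlorophenyl group to push the barrier up slightly. And the overall energy change? The forecaster reasoned that the stabilised ring and the new hydrogen-hydrogen bond would be set against the two lost carbon-hydrogen bonds. It judged the balance to be slightly uphill.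

Before any number, fix the terms: unless something else is named, an energy here is an electronic energy at ωB97M-V/def2-TZVP on geometries from B3LYP-D3(BJ)/def2-SVP in the gas phase and a barrier is counted from the reactant at its lowest located minimum. How high is the climb, then? The calculation finds a 50.8 kcal/mol barrier above the reactant at its lowest located minimum, in electronic energy at ωB97M-V/def2-TZVP//B3LYP-D3(BJ)/def2-SVP in the gas phase. On the height of that climb, the blind forecast of 43.0 kcal/mol for the barrier in electronic energy above the reactant at its lowest located minimum at ωB97M-V/def2-TZVP//B3LYP-D3(BJ)/def2-SVP in the gas phase came out 7.8 kcal/mol too low.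

Is that the only number you can quote for this saddle point? Change the level of theory and see. Keeping the structures of the saddle point and of the minima on both sides as B3LYP-D3(BJ)/def2-SVP gave them, the barrier in electronic energy above the reactant at its lowest located minimum in the gas phase is 50.1 kcal/mol at B3LYP-D3(BJ)/def2-SVP, 53.7 kcal/mol at B3LYP/6-31G(d), 52.3 kcal/mol at M06-2X/def2-TZVP, 49.7 kcal/mol at PBE0-D3(BJ)/def2-SVP and 50.8 kcal/mol at ωB97M-V/def2-TZVP. Now take the shifts one at a time. Going from B3LYP-D3(BJ)/def2-SVP to B3LYP/6-31G(d)//B3LYP-D3(BJ)/def2-SVP, in electronic energy in the gas phase, raises the barrier, counted from the reactant at its lowest located minimum, by 3.6 kcal/mol. Next, going from B3LYP-D3(BJ)/def2-SVP to M06-2X/def2-TZVP//B3LYP-D3(BJ)/def2-SVP, in electronic energy in the gas phase, raises the barrier, counted from the reactant at its lowest located minimum, by 2.2 kcal/mol. Then, going from B3LYP-D3(BJ)/def2-SVP to PBE0-D3(BJ)/def2-SVP//B3LYP-D3(BJ)/def2-SVP, in electronic energy in the gas phase, moves the barrier, counted from the reactant at its lowest located minimum, by 0.4 kcal/mol: the two values count as about the same.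

Where does the step lead? The step shows a reaction energy of 6.0 kcal/mol between the minima at the two ends of the path, in electronic energy at ωB97M-V/def2-TZVP//B3LYP-D3(BJ)/def2-SVP in the gas phase. The calculation gives a reaction energy of 6.5 kcal/mol between the minima at the two ends of the path, in electronic energy at B3LYP-D3(BJ)/def2-SVP in the gas phase. You also get a reaction energy of 7.7 kcal/mol between the separate, relaxed molecules of the two sides, in electronic energy at ωB97M-V/def2-TZVP//B3LYP-D3(BJ)/def2-SVP in the gas phase. The blind forecast of 3.0 kcal/mol for the reaction energy in electronic energy between the separate, relaxed molecules of the two sides at ωB97M-V/def2-TZVP//B3LYP-D3(BJ)/def2-SVP in the gas phase came out 4.7 kcal/mol too low.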